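Let us put the step on the board: `CC(C)(C)[C:3]#[CH:1].C[B:5](Cl)[Cl:7]>>CC(C)(C)/[C:3](=[CH:1]/[B:5](C)Cl)[Cl:7]`. On the alkyne, C3 carries a tert-butyl group and C1 carries the terminal hydrogen. The boron atom B5 carries a methyl group and two chlorines, and Cl7 is one of those two. Two new bonds form, C1-B5 and C3-Cl7, and B5-Cl7 breaks. In the product, B5 has kept its methyl group and its other chlorine. The step drawn here, read from left to right, is a haloboration of an alkyne, boron and the halogen adding to one side over four centres.

There is one saddle point between these two sides, and yet we can quote its barrier in several ways. How high is it in bare electronic energy? How far does the number move when we change the kind of energy? What happens when we keep the structures and change the level, and what happens when we change the medium?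

Let us fix our convention before we write down any energy. The level is ωB97M-V/def2-TZVP//B3LYP-D3(BJ)/def2-SVP in the gas phase, the energies are given in electronic energy and a barrier is counted from the separated molecules, unless something else is named. For this saddle point we have a barrier of 11.6 kcal/mol in electronic energy above the separated molecules at ωB97M-V/def2-TZVP//B3LYP-D3(BJ)/def2-SVP in the gas phase.

Now we walk through the kinds of energy, one term at a time. With zero-point energy the saddle point stands at a barrier of 12.4 kcal/mol in electronic energy with zero-point energy above the separated molecules at ωB97M-V/def2-TZVP//B3LYP-D3(BJ)/def2-SVP in the gas phase. Moving on to enthalpy, we write down a barrier of 11.9 kcal/mol in enthalpy above the separated molecules at ωB97M-V/def2-TZVP//B3LYP-D3(BJ)/def2-SVP in the gas phase. Free energy comes next, and we begin with the harmonic treatment, which gives a barrier of 25.1 kcal/mol in free energy (harmonic, 1 atm) above the separated molecules at ωB97M-V/def2-TZVP//B3LYP-D3(BJ)/def2-SVP in the gas phase. The low modes after Grimme give a barrier of 25.6 kcal/mol in free energy (low modes after Grimme, 1 atm) above the separated molecules at ωB97M-V/def2-TZVP//B3LYP-D3(BJ)/def2-SVP in the gas phase.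

Then the standard state changes. The standard state of a free energy for dissolved molecules is the agreed reference concentration at which each species is taken to be present. The harmonic treatment on that footing brings us to a barrier of 23.2 kcal/mol in free energy (harmonic, 1 M) above the separated molecules at ωB97M-V/def2-TZVP//B3LYP-D3(BJ)/def2-SVP in the gas phase. With the low modes after Grimme we arrive at a barrier of 23.7 kcal/mol in free energy (low modes after Grimme, 1 M) above the separated molecules at ωB97M-V/def2-TZVP//B3LYP-D3(BJ)/def2-SVP in the gas phase. Let us also note the corresponding shifts on the geometry's own level. Going from electronic energy to free energy (harmonic, 1 atm) at B3LYP-D3(BJ)/def2-SVP in the gas phase raises the barrier, counted from the separated molecules, by 13.5 kcal/mol. Going from electronic energy to free energy (harmonic, 1 M) at B3LYP-D3(BJ)/def2-SVP in the gas phase raises the barrier, counted from the separated molecules, by 11.6 kcal/mol.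

Now we hold the structures still and change the method. One set of structures, the saddle point and the minima on both sides as optimised at B3LYP-D3(BJ)/def2-SVP, gives a barrier in electronic energy above the separated molecules in the gas phase of 7.3 kcal/mol at B3LYP-D3(BJ)/def2-SVP, 9.9 kcal/mol at M06-2X/6-31G(d), 4.4 kcal/mol at PBE0-D3(BJ)/def2-SVP, 7.7 kcal/mol at PBE0-D3(BJ)/def2-TZVP and 11.6 kcal/mol at ωB97M-V/def2-TZVP. Taking these one at a time, with B3LYP-D3(BJ)/def2-SVP as the reference, M06-2X/6-31G(d)//B3LYP-D3(BJ)/def2-SVP gives a barrier, counted from the separated molecules, that is 2.6 kcal/mol higher, in electronic energy in the gas phase. Next on the board, with B3LYP-D3(BJ)/def2-SVP as the reference, PBE0-D3(BJ)/def2-SVP//B3LYP-D3(BJ)/def2-SVP gives a barrier, counted from the separated molecules, that is 2.9 kcal/mol lower, in electronic energy in the gas phase. For the third comparison, with B3LYP-D3(BJ)/def2-SVP as the reference, PBE0-D3(BJ)/def2-TZVP//B3LYP-D3(BJ)/def2-SVP moves the barrier, counted from the separated molecules, by no more than 0.4 kcal/mol, in electronic energy in the gas phase: the two values count as about the same.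

The medium comes last. Starting with acetonitrile, at B3LYP-D3(BJ)/def2-SVP, in electronic energy, a conductor-like polarizable continuum model of acetonitrile in place of the gas phase lowers the barrier, counted from the separated molecules, by 4.0 kcal/mol. For the second model of that solvent, at B3LYP-D3(BJ)/def2-SVP, in electronic energy, the SMD (solvation model based on density) continuum model of acetonitrile in place of the gas phase lowers the barrier, counted from the separated molecules, by 3.8 kcal/mol. Turning to toluene, at B3LYP-D3(BJ)/def2-SVP, in electronic energy, a conductor-like polarizable continuum model of toluene in place of the gas phase lowers the barrier, counted from the separated molecules, by 2.0 kcal/mol. With the second model of toluene, at B3LYP-D3(BJ)/def2-SVP, in electronic energy, the SMD (solvation model based on density) continuum model of toluene in place of the gas phase lowers the barrier, counted from the separated molecules, by 1.7 kcal/mol.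

Where does the path end, with C1-B5 and C3-Cl7 in place? The step has a reaction energy of -14.2 kcal/mol in electronic energy between the minima at the two ends of the path at B3LYP-D3(BJ)/def2-SVP in the gas phase. The step has a reaction energy of -12.2 kcal/mol in electronic energy between the minima at the two ends of the path at ωB97M-V/def2-TZVP//B3LYP-D3(BJ)/def2-SVP in the gas phase.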